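The question is how high the barrier of the step `[CH2:3]=[N+:8]=[N-:2].Fc1cc(F)cc([C:4]#[CH:1])c1>>Fc1cc(F)cc([C:4]2=[CH:1][CH2:3][N:8]=[N:2]2)c1` stands and what its transition state looks like. The forecaster could see the structures, the bonds that change, the level of theory and the medium, and it could see no number of the calculation.

The step drawn here, read from left to right, is a 1,3-dipolar cycloaddition of a diazo compound to an alkyne.

Partner A is `[CH2:3]=[N+:8]=[N-:2]`, which bears N2, C3 and N8, and partner B is `[CH:1]#[C:4]c1cc(F)cc(F)c1`, which bears C1 and C4.

Two bonds form, C3-C1 and N2-C4, and a ring of five atoms closes in the product. C1 is the terminal carbon of the alkyne, and C4 bears the difluorophenyl group.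

The forecaster reasoned that C3 would be the nucleophilic end of partner A and that N2 would be its electrophilic end. The forecaster thought that the difluorophenyl group would withdraw electrons through the ring and lower the empty orbital of the alkyne. The main orbital pairing should then be the filled orbital of partner A with the empty orbital of partner B. The forecaster expected a barrier lower than that of an unactivated alkyne because the orbital energies should match better. It reasoned that C3 would lead the attack on C1, so that C3-C1 should be the shorter partial bond and N2-C4 the longer one. The forecaster reasoned that a strongly exothermic step should have a transition state resembling the reactants. The forecaster pictured partial bonds away from their final lengths and an alkyne only slightly bent. The forecaster concluded that the transition state would be early.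

For what the calculation gives, unless the sentence names something else, read every energy as electronic energy at ωB97M-V/def2-TZVP on geometries from B3LYP-D3(BJ)/def2-SVP in the gas phase and every barrier as measured from the separated molecules. A first figure is a barrier of 11.6 kcal/mol in electronic energy above the separated molecules at B3LYP-D3(BJ)/def2-SVP in the gas phase. The final figure is a barrier of 15.5 kcal/mol in electronic energy above the separated molecules at ωB97M-V/def2-TZVP//B3LYP-D3(BJ)/def2-SVP in the gas phase. The blind forecast of 13.0 kcal/mol for the barrier in electronic energy above the separated molecules at ωB97M-V/def2-TZVP//B3LYP-D3(BJ)/def2-SVP in the gas phase lies 2.5 kcal/mol under the calculated value.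

Reshaping the two molecules costs energy, and the electronic distortion energy of partner A at B3LYP-D3(BJ)/def2-SVP in the gas phase, 13.9 kcal/mol, is larger than that of partner B, 7.9 kcal/mol. Next comes an electronic interaction energy of -10.3 kcal/mol between the two distorted partners at the transition state at B3LYP-D3(BJ)/def2-SVP in the gas phase.

The optimised structure has C3-C1 at 2.16 Å at the transition state; the forecast of 2.22 Å for C3-C1 is 0.06 Å longer than the calculated value and counts as a hit. On the nitrogen side it has N2-C4 at 2.54 Å; the forecast of 2.62 Å for N2-C4 is 0.08 Å longer than the calculated value and counts as a hit. For scale, the ring of the product has C3-C1 at 1.49 Å at the product end of the path and N2-C4 at 1.44 Å.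

To see how far each bond has come, note that the charges are IAO charges and the bond orders are of Wiberg's kind, in the IAO basis, at B3LYP-D3(BJ)/def2-SVP. The saddle point carries a bond order of 0.35 for C3-C1 at the transition state and a bond order of 0.18 for N2-C4. Inside the partners stand a bond order of 1.31 for C3-N8, a bond order of 2.52 for C1-C4 and a bond order of 2.34 for N8-N2. C3-C1 stands at 33% of its change in bond order, and N2-C4 stands at 16% of its change in bond order. On average the two forming bonds stand at 25% of their change in bond order. On the place of the saddle point along the path, the blind forecast that the transition state would be early holds: the saddle point is early.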